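Here is the step as drawn: `C[N-:1][N+:2]#[C:8]c1ccc([N+](=O)[O-])cc1.Cl[C:5]#[CH:3]>>C[n:1]1[n:2][c:8](-c2ccc([N+](=O)[O-])cc2)[c:5](Cl)[cH:3]1`. As drawn, from left to right, this step is a 1,3-dipolar cycloaddition of a nitrile imine to an alkyne.

Start with the groups on the reacting ends. The nitrile imine `C[N-:1][N+:2]#[C:8]c1ccc([N+](=O)[O-])cc1` is a chain of N1, N2 and C8. N1 carries a methyl group and the formal negative charge. N2, in the middle of the chain, carries the formal positive charge and bears no group of its own. C8 is joined to N2 by a triple bond and carries a phenyl ring, which has a nitro group para to that link. The alkyne `[CH:3]#[C:5]Cl` has two unlike ends: C5 carries a chlorine atom and C3 a hydrogen atom, with a triple bond C5-C3 between them.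

Two bonds form, C8-C5 and N1-C3. The chain supplies three atoms of a new ring, and the alkyne supplies the other two. The new ring in `C[n:1]1[cH:3][c:5](Cl)[c:8](-c2ccc([N+](=O)[O-])cc2)[n:2]1` has five members, N1, N2, C8, C5 and C3, and it carries no formal charge. C8-N2 and C5-C3, each drawn triple in the reactants, are ring bonds in it. The chlorine on C5 now stands on the ring atom beside C8, which bears the nitrophenyl ring, and the hydrogen on C3 stands on the ring atom beside N1, which bears the methyl group.

Barriers from the separated molecules, in electronic energy, in the gas phase, on geometries optimised at B3LYP-D3(BJ)/def2-SVP. The barrier of this step: 4.6 kcal/mol at B3LYP-D3(BJ)/def2-SVP; 6.9 kcal/mol at B3LYP-D3(BJ)/def2-TZVP; the move, +2.3 kcal/mol. That move has a median of +2.5 kcal/mol in its class (112 steps computed alike) and runs from +2.0 kcal/mol to +3.6 kcal/mol in eight of ten: this step lies inside that span. The barrier at B3LYP-D3(BJ)/def2-TZVP of a next step computed alike is estimated by its barrier at B3LYP-D3(BJ)/def2-SVP with the class's median added, give or take 1.1 kcal/mol: it held in eight of ten or more of these steps. With nothing added this step's barriers at B3LYP-D3(BJ)/def2-SVP and at B3LYP-D3(BJ)/def2-TZVP lie 2.3 kcal/mol apart; the sum with the median, 7.1 kcal/mol, is 0.2 kcal/mol off, within the allowance. This step belongs to the 112 steps counted.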